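Both ketones are five-membered rings. In `C[C:9]1=[C:1](C2CCCC2)[CH2:4][C:3](=[O:7])[CH2:8]1` the carbonyl carbon C3 stands between the methylene carbons C4 and C8, while C1 and C9 share the ring double bond. C9 carries a methyl group and C1 carries the cyclopentyl group, a saturated ring attached through one of its carbons. `C[C:9]1=[C:1](c2cccc(F)c2)[CH2:4][C:3](=[O:7])[CH2:8]1` differs in one place: the group on C1 is 3-fluorophenyl, a benzene ring attached through one of its carbons, with a fluorine atom meta to that point of attachment.

Which bonds change? The step is drawn in `C[C:9]1=[C:1](C2CCCC2)[CH2:4][C:3](=[O:7])[CH2:8]1>>C[C:9]([C:1](C1CCCC1)=[CH2:4])=[CH2:8].[C-:3]#[O+:7]`. C4-C3 breaks, C8-C3 breaks, and C3 leaves with O7 as carbon monoxide. C4-C1 rises to a double bond, C9-C8 rises to a double bond, C3-O7 rises to a triple bond, and C1-C9 drops to a single bond. The diene that remains has the methyl group on C9, the varied group on C1, and methylene ends at C4 and C8. The varied group thus sits on a reacting atom, C1. C1 is bonded to C4, one end of a breaking bond. C8, one end of the other breaking bond, is bonded to C9.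

What does the exchange on C1 do to the barrier? Barriers are counted from the reactant at its lowest located minimum; unless something else is named they are given in electronic energy, in the gas phase, at ωB97M-V/def2-TZVP//B3LYP-D3(BJ)/def2-SVP. In the calculation, from the cyclopentyl member to the 3-fluorophenyl member the barrier in electronic energy above the reactant at its lowest located minimum at ωB97M-V/def2-TZVP//B3LYP-D3(BJ)/def2-SVP in the gas phase goes down by 1.1 kcal/mol, from 58.7 kcal/mol to 57.6 kcal/mol.

What do the two transition states look like? The bond to ask about is C4-C3, on the side of the varied group, and then C8-C3. How long is each one? In the optimised structure, C8-C3 at the transition state of the cyclopentyl member, 2.13 Å, is longer than C4-C3, 2.09 Å. Beside it, C8-C3 at the transition state of the 3-fluorophenyl member, 2.16 Å, is longer than C4-C3, 2.08 Å.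

Next comes a second measure. By bond order is meant the Wiberg bond order in the IAO basis, at B3LYP-D3(BJ)/def2-SVP. By this measure, how far has each breaking bond come? At the transition state of the cyclopentyl member, C8-C3 and C4-C3 are about equally far along. Likewise, C8-C3 and C4-C3 are about equally far along at the transition state of the 3-fluorophenyl member. Set side by side, the two members are about the same in the C4-C3 distance, the C8-C3 distance, the share of its change in bond order that C4-C3 has made and the share of its change in bond order that C8-C3 has made, all at the transition state.

Where on the path does each saddle point lie? The transition state is central in both members.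

Where does the step end, once the diene and carbon monoxide stand apart? For these products, the reaction energy in electronic energy between the separate, relaxed molecules of the two sides at ωB97M-V/def2-TZVP//B3LYP-D3(BJ)/def2-SVP in the gas phase for the cyclopentyl member, 27.4 kcal/mol, and that for the 3-fluorophenyl member, 26.7 kcal/mol, are about the same.

What do the two barriers come to at the geometry's own level? The barrier in electronic energy above the reactant at its lowest located minimum at B3LYP-D3(BJ)/def2-SVP in the gas phase for the cyclopentyl member, 56.4 kcal/mol, and that for the 3-fluorophenyl member, 56.1 kcal/mol, are about the same.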